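In `O=[c:8]1[o:1][n:7][c:2](-[c:5]2ccc(Oc3ccccc3)s2)[o:9]1`, a five-membered ring holds C8, O1, N7, C2 and O9. C8 carries a carbonyl oxygen outside the ring and is bonded to both ring oxygens, O1 and O9. O1 is bonded to N7, and N7 is double-bonded to C2. C2 closes the ring through O9 and carries, through C5, a thiophene ring. C5 stands next to the sulfur atom of that ring, and the other carbon next to sulfur bears a phenoxy group. The step as drawn is `O=[c:8]1[o:1][n:7][c:2](-[c:5]2ccc(Oc3ccccc3)s2)[o:9]1>>O=[C:8]=[O:1].c1ccc(Oc2cc[c:5]([N:7]=[C:2]=[O:9])s2)cc1`. As drawn, from left to right, this step is a loss of carbon dioxide from a dioxazolone to an isocyanate (the Lossen type). On the right, C5 carries N7, N7 is bonded to C2, and C2 still holds O9, while C8 and O1 leave with the carbonyl oxygen as carbon dioxide. C5 therefore changes its partner from C2 to N7. Reading the two sides bond by bond: C5-N7 forms, C5-C2 breaks, N7-O1 breaks and C8-O9 breaks. In the drawn products C2-O9 rises to a double bond, and O1-C8 rises to a double bond as well. How high does the saddle point between these structures lie, how far does that number differ from level to level, and what do the same levels give for the reaction energy? The saddle point and the minima on both sides were optimised at B3LYP-D3(BJ)/def2-SVP, and each further level below is a single point on those geometries. Unless something else is named, an energy here is an electronic energy at B3LYP-D3(BJ)/def2-SVP in the gas phase and a barrier is counted from the reactant at its lowest located minimum.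

The step from `O=c1onc(-c2ccc(Oc3ccccc3)s2)o1` to the optimised saddle point has a barrier that comes to 39.3 kcal/mol above the reactant at its lowest located minimum, in electronic energy at B3LYP-D3(BJ)/def2-SVP in the gas phase. The first single point assigns the step a barrier that comes to 38.3 kcal/mol above the reactant at its lowest located minimum, in electronic energy at B3LYP/6-31G(d)//B3LYP-D3(BJ)/def2-SVP in the gas phase. The second gives a barrier that comes to 50.2 kcal/mol above the reactant at its lowest located minimum, in electronic energy at M06-2X/6-31G(d)//B3LYP-D3(BJ)/def2-SVP in the gas phase. The third brings a barrier that comes to 41.1 kcal/mol above the reactant at its lowest located minimum, in electronic energy at ωB97X-D/6-311+G(d,p)//B3LYP-D3(BJ)/def2-SVP in the gas phase. The series closes with a barrier that comes to 43.2 kcal/mol above the reactant at its lowest located minimum, in electronic energy at ωB97M-V/def2-TZVP//B3LYP-D3(BJ)/def2-SVP in the gas phase.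

Now the two sides of the step. Between `O=c1onc(-c2ccc(Oc3ccccc3)s2)o1` and the products `O=C=O` and `O=C=Nc1ccc(Oc2ccccc2)s1`, the calculation has a -38.4 kcal/mol reaction energy between the separate, relaxed molecules of the two sides, in electronic energy at B3LYP-D3(BJ)/def2-SVP in the gas phase. The single points, taken in the same order, begin with a -36.6 kcal/mol reaction energy between the separate, relaxed molecules of the two sides, in electronic energy at B3LYP/6-31G(d)//B3LYP-D3(BJ)/def2-SVP in the gas phase. Next stands a -29.9 kcal/mol reaction energy between the separate, relaxed molecules of the two sides, in electronic energy at M06-2X/6-31G(d)//B3LYP-D3(BJ)/def2-SVP in the gas phase. The third entry is a -41.9 kcal/mol reaction energy between the separate, relaxed molecules of the two sides, in electronic energy at ωB97X-D/6-311+G(d,p)//B3LYP-D3(BJ)/def2-SVP in the gas phase. The last entry is a -35.0 kcal/mol reaction energy between the separate, relaxed molecules of the two sides, in electronic energy at ωB97M-V/def2-TZVP//B3LYP-D3(BJ)/def2-SVP in the gas phase.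

How large is each shift of the barrier against the level of the geometries? The same order of levels serves here. From B3LYP-D3(BJ)/def2-SVP to M06-2X/6-31G(d)//B3LYP-D3(BJ)/def2-SVP the barrier, counted from the reactant at its lowest located minimum, rises by 10.9 kcal/mol; both barriers are in electronic energy in the gas phase. From B3LYP-D3(BJ)/def2-SVP to ωB97X-D/6-311+G(d,p)//B3LYP-D3(BJ)/def2-SVP the barrier, counted from the reactant at its lowest located minimum, rises by 1.8 kcal/mol; both barriers are in electronic energy in the gas phase. From B3LYP-D3(BJ)/def2-SVP to ωB97M-V/def2-TZVP//B3LYP-D3(BJ)/def2-SVP the barrier, counted from the reactant at its lowest located minimum, rises by 3.9 kcal/mol; both barriers are in electronic energy in the gas phase.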